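Every bond stays the same on both sides of this step, and start and end are drawn alike. A student asks: how high is the barrier when the methyl-bearing ring swings past its neighbour? Here is the molecule: `[c:10]1([cH:2]sc2nc(-c3ccccc3)[cH:7][n:5]12)-[c:1]1[cH:3]ccc[c:8]1[CH3:9]`. The moving part is the benzene ring with its methyl group, which turns about C1-C10 against the fused pair of five-membered rings, while the phenyl ring on the imidazole ring simply rides along. What happens here is a biaryl-type turn through the plane. Next to the axis, C3 bears a hydrogen, C8 bears a methyl group, C2 bears a hydrogen and N5 belongs to a fused ring. The energies and structures are those of the neural network potential OrbMol v2.

The forecaster pictured the flat form and saw a pair of contacts building at once: the methyl on C8 pressing against H2 on C2, and H3 on C3 pressing against H7 on the carbon beyond N5. The contact at H7 alone resembled an aryl group on a five-membered azole, which the forecaster judged a moderate and inexpensive penalty. The methyl contact was taken as the main cost, yet the five-membered ring splayed its exocyclic bonds outward, which was thought to make that contact softer than in an ortho-methyl biphenyl. The forecaster also allowed the bond between C1 and C10 to stretch, the angles at C1 to open and the methyl to rotate, presenting a pair of its hydrogens astride H2. Conjugation regained on flattening was counted as a small repayment, limited by the electron-rich fused ring and its nitrogen neighbour. That reasoning led to a moderate barrier at the flat form and a strongly twisted start, kept from perpendicular by conjugation, with the far phenyl as a spectator.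

Now set that reasoning beside the calculation, beginning with the geometry. The twist of one ring against the other moves from about 50° through 0° at the top of the barrier to about 55°. The guess of 62° for the twist at the start was about 12° too wide. At the top of the barrier C8 faces C2 and C3 faces N5. On the edge where C8 faces C2, the closest contact at the top of the barrier is H9···H2 at 1.99 Å. At the top of the barrier, where C3 meets N5, H3···H7 is down to 1.71 Å. C1-C10 keeps the value 1.48 Å from start to end. The angle C8-C1-C10 moves from 122° in the starting form to 124° at the top of the barrier and to 122° in the final form.

Next comes the line your question asked for. Barriers count from the first minimum, in gas-phase electronic energy, unless said otherwise. The turn costs a barrier of 7.9 kcal/mol in electronic energy. The path was followed from a single starting conformer. The forecast of 5.5 kcal/mol for the barrier in electronic energy lay 2.4 kcal/mol too low. The same step carries a free energy barrier of 9.5 kcal/mol at 298 K (low modes treated after Grimme). The potential mimics ωB97M-V/def2-TZVPD. Last, compare the two ends of the step: the end minus the start is 0.0 kcal/mol in electronic energy, too little to call one the lower. The free energy of the step at 298 K comes to -0.4 kcal/mol. One limit remains on what was done. Only this passage was computed, not the one that brings C8 past N5.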